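`CO[CH2:8][B:7]1OCCO1.C1CC1[C:2](=[O:5])[OH:6]`

Six atoms, B7, C8, H6, O6, C2 and O5, make up the ring in which the bonds change at the saddle point of this step. Here is the step as drawn: `CO[CH2:8][B:7]1OCCO1.C1CC1[C:2](=[O:5])[OH:6]>>CO[CH3:8].C1CO[B:7]([O:5][C:2](C2CC2)=[O:6])O1`

The step drawn here, read from left to right, is a protonolysis of a carbon-boron bond by a carboxylic acid through a six-membered ring.

Reading the left side as a synthetic chemist, I see B7 held in a five-membered ring with two oxygens. It also carries the methylene carbon C8, which bears a methoxy group. In the acid, C2 carries the cyclopropyl group, a double bond to O5 and a single bond to O6, and O6 holds H6. On the right side, B7-O5 and C8-H6 are new bonds, while B7-C8 and H6-O6 are lost. C2-O5 drops to a single bond and O6-C2 rises to a double bond.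

The saddle point and the minima on both sides were optimised at B3LYP-D3(BJ)/def2-SVP, in the gas phase. Every other level named here is a single point on those geometries. How high is the barrier to this swap at each level, and how far does the number differ from one level to the next? What does each level give for the reaction energy?

For the energies, unless something else is named, barriers are counted from the separated molecules and given in electronic energy, in the gas phase, at B3LYP-D3(BJ)/def2-SVP. On the optimised structures, the step has a barrier that comes to 18.8 kcal/mol above the separated molecules, in electronic energy at B3LYP-D3(BJ)/def2-SVP in the gas phase. The same functional and basis set with the dispersion term left off give a barrier that comes to 26.1 kcal/mol above the separated molecules, in electronic energy at B3LYP/def2-SVP//B3LYP-D3(BJ)/def2-SVP in the gas phase. Another functional on that basis set brings a barrier that comes to 15.5 kcal/mol above the separated molecules, in electronic energy at PBE0-D3(BJ)/def2-SVP//B3LYP-D3(BJ)/def2-SVP in the gas phase. A third functional is then tried on two basis sets. Its first pairing yields a barrier that comes to 19.8 kcal/mol above the separated molecules, in electronic energy at M06-2X/6-31G(d)//B3LYP-D3(BJ)/def2-SVP in the gas phase, and its second yields a barrier that comes to 22.9 kcal/mol above the separated molecules, in electronic energy at M06-2X/def2-TZVP//B3LYP-D3(BJ)/def2-SVP in the gas phase. The final single point returns a barrier that comes to 26.4 kcal/mol above the separated molecules, in electronic energy at ωB97X-D/def2-TZVP//B3LYP-D3(BJ)/def2-SVP in the gas phase.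

Now the whole step, from the two starting molecules to the two products. The geometry's own level has a -22.4 kcal/mol reaction energy between the separate, relaxed molecules of the two sides, in electronic energy at B3LYP-D3(BJ)/def2-SVP in the gas phase. The level with the dispersion term left off has a -22.8 kcal/mol reaction energy between the separate, relaxed molecules of the two sides, in electronic energy at B3LYP/def2-SVP//B3LYP-D3(BJ)/def2-SVP in the gas phase. Next in line stands a -20.6 kcal/mol reaction energy between the separate, relaxed molecules of the two sides, in electronic energy at PBE0-D3(BJ)/def2-SVP//B3LYP-D3(BJ)/def2-SVP in the gas phase. The pair of basis sets brings a -26.1 kcal/mol reaction energy between the separate, relaxed molecules of the two sides, in electronic energy at M06-2X/6-31G(d)//B3LYP-D3(BJ)/def2-SVP in the gas phase, and then a -22.5 kcal/mol reaction energy between the separate, relaxed molecules of the two sides, in electronic energy at M06-2X/def2-TZVP//B3LYP-D3(BJ)/def2-SVP in the gas phase. The final single point closes the series with a -20.2 kcal/mol reaction energy between the separate, relaxed molecules of the two sides, in electronic energy at ωB97X-D/def2-TZVP//B3LYP-D3(BJ)/def2-SVP in the gas phase.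

What separates each barrier from the one at the geometry's own level? One term can be read straight off that level: at B3LYP-D3(BJ)/def2-SVP, in electronic energy, the D3(BJ) dispersion term lowers the barrier, counted from the separated molecules, by 7.3 kcal/mol. For the second functional on the same basis set, from B3LYP-D3(BJ)/def2-SVP to PBE0-D3(BJ)/def2-SVP//B3LYP-D3(BJ)/def2-SVP the barrier, counted from the separated molecules, falls by 3.3 kcal/mol; both barriers are in electronic energy in the gas phase. Then come the two basis sets of the third functional. On the first of them, from B3LYP-D3(BJ)/def2-SVP to M06-2X/6-31G(d)//B3LYP-D3(BJ)/def2-SVP the barrier, counted from the separated molecules, moves by 1.0 kcal/mol: the two values count as about the same; both barriers are in electronic energy in the gas phase. On the second, from B3LYP-D3(BJ)/def2-SVP to M06-2X/def2-TZVP//B3LYP-D3(BJ)/def2-SVP the barrier, counted from the separated molecules, rises by 4.1 kcal/mol; both barriers are in electronic energy in the gas phase. For the final single point, from B3LYP-D3(BJ)/def2-SVP to ωB97X-D/def2-TZVP//B3LYP-D3(BJ)/def2-SVP the barrier, counted from the separated molecules, rises by 7.6 kcal/mol; both barriers are in electronic energy in the gas phase.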